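How far has each of the three reacting bonds come by the time the saddle point is reached? I start from the drawing and touch no number yet: `CC[O:6][C:9]CC(F)(F)F.CC[SiH3:7]>>CC[O:6][C@H:9](CC(F)(F)F)[SiH2:7]CC`. The step drawn here, read from left to right, is an insertion of a singlet carbene into the Si-H bond of a hydrosilane. Partner A is `CC[O:6][C:9]CC(F)(F)F`, which bears O6 and C9, and partner B is `CC[SiH3:7]`, which bears H7 and Si7.

Now I read the structures. C9 has two neighbours on the left, O6 and a methylene that carries the trifluoromethyl group. It bears no hydrogen. Si7 carries an ethyl group and three hydrogens, and H7 is one of those three. On the right, C9 holds four neighbours: O6, the methylene, Si7 and the former H7. So two bonds form, C9-Si7 and C9-H7, and one breaks, Si7-H7.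

That leaves several open questions. How long are these bonds at the saddle point? Which new bond has come further? How much of Si7-H7 is still there? Which partner gives electrons? What does it cost to bend each partner into shape? How high is the barrier, and where does the step end?

I take the geometry now. The saddle point shows C9-Si7 at 2.33 Å and C9-H7 at 2.02 Å and Si7-H7 at 1.54 Å at the transition state. For comparison, I look at the reactant side, which has Si7-H7 at 1.50 Å at the reactant end of the path. The two new bonds finish with C9-Si7 at 1.92 Å at the product end of the path and C9-H7 at 1.11 Å.

Lengths are settled. I turn to bond orders. Bond orders are Wiberg bond orders in the IAO basis and charges are IAO charges, at B3LYP-D3(BJ)/def2-SVP. At the saddle point I find C9-Si7 with a bond order of 0.33 at the transition state, C9-H7 with a bond order of 0.16 and Si7-H7 with a bond order of 0.75. Beside the reacting centre sits O6-C9 with a bond order of 1.39.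

Now the progress of each bond. C9-Si7 has made 36% of its change in bond order, and C9-H7 has made 17% of its change in bond order. Si7-H7 has made 20% of its change in bond order. At the transition state, C9-Si7 is further along than C9-H7. At the transition state, Si7-H7 and C9-H7 are about equally far along. The three forming and breaking bonds have made 24% of their change in bond order on average at the transition state, and the transition state is early. Along the path the bonds change in one stage.

Which way does charge go? Partner A has given up 0.04 e of charge at the transition state, and partner B has taken up 0.04 e of charge at the transition state.

That brings me to the energies. Unless the sentence names something else, read every energy as free energy (harmonic, 1 M) at ωB97M-V/def2-TZVP on geometries from B3LYP-D3(BJ)/def2-SVP in the gas phase and every barrier as measured from the complex of the two partners. What does the bending cost? The electronic distortion energy of partner B at B3LYP-D3(BJ)/def2-SVP in the gas phase, 6.4 kcal/mol, is larger than that of partner A, 1.5 kcal/mol. Against that stands an electronic interaction energy of -9.9 kcal/mol between the two distorted partners at the transition state at B3LYP-D3(BJ)/def2-SVP in the gas phase.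

How high is the climb? The calculation gives an 8.5 kcal/mol barrier in free energy (harmonic, 1 M) above the complex of the two partners at ωB97M-V/def2-TZVP//B3LYP-D3(BJ)/def2-SVP in the gas phase.

And where does the step end? Next comes a reaction energy of -60.8 kcal/mol in free energy (harmonic, 1 M) between the minima at the two ends of the path at ωB97M-V/def2-TZVP//B3LYP-D3(BJ)/def2-SVP in the gas phase.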